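Start at the reactant end of the path, with the two partners still as drawn: `CC[N+:6](=[CH2:5])[O-:3].CC[C:1](C)=[CH2:9]>>CC[N:6]1[CH2:5][C@@:1](C)(CC)[CH2:9][O:3]1`. I read a scheme like this one atom at a time. On the left is the nitrone. N6 carries an ethyl group and the formal positive charge, it is double-bonded to the methylene carbon C5, and it holds O3, which carries the formal negative charge. On the right is the alkene. C9 is a plain methylene end, double-bonded to C1, and C1 bears one methyl group and one ethyl group.

The step drawn here, read from left to right, is a 1,3-dipolar cycloaddition of a nitrone to an alkene.

Across the arrow, two bonds form: C5-C1 and O3-C9. C5-N6 drops to a single bond, and C1-C9 drops to a single bond. The product is a five-membered ring with no formal charges left on it. Walking round that ring gives N6, C5, C1, C9, O3 and back to N6. C1 now has four carbon neighbours: C5, C9, and the carbons of its methyl and ethyl groups. The transition state taken here is the endo one.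

The drawing stops there, and the rest comes from the calculation. For all that comes next, unless the sentence names something else, read every energy as electronic energy at B3LYP-D3(BJ)/def2-SVP in the gas phase and every barrier as measured from the complex of the two partners. By bond order is meant the Wiberg bond order in the IAO basis, by charge the IAO charge.

Where on the path does the transition state lie? The transition state lies at 50% of the stretch of the path in which the bonds change. The atoms to look at there are C5 and C1, and O3 and C9, the two pairs that end up bonded. In the calculation, the point at 50% of the stretch of the path in which the bonds change has an electronic energy at B3LYP-D3(BJ)/def2-SVP in the gas phase of 17.9 kcal/mol above the complex of the two partners, with 2.15 Å for C5-C1 (bond order 0.41), 2.12 Å for O3-C9 (0.37).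

How high is the pass, counted from the complex? The calculation gives a 17.9 kcal/mol barrier in electronic energy above the complex of the two partners at B3LYP-D3(BJ)/def2-SVP in the gas phase. Right beside it stands a 21.1 kcal/mol barrier in electronic energy above the complex of the two partners at ωB97M-V/def2-TZVP//B3LYP-D3(BJ)/def2-SVP in the gas phase.

How far along is the transition state when judged by bond order? The two forming bonds have made 40% of their change in bond order at the transition state, on average: by that measure (under 40% early, over 60% late) it is central; where it lies on the way, in per cent of the stretch, is another measure.

Then C5-C1 and O3-C9 are the bonds to read once more, on the other side of the pass. The point at 99% of the stretch of the path in which the bonds change has an electronic energy at B3LYP-D3(BJ)/def2-SVP in the gas phase of 12.4 kcal/mol below the complex of the two partners, with 1.62 Å for C5-C1 (bond order 0.92), 1.57 Å for O3-C9 (0.89). The path goes on beyond the point at 99% of that stretch: the energy there is still 7.9 kcal/mol above the minimum at the product end of the path. The step comes with a reaction energy that comes to -20.3 kcal/mol in electronic energy between the minima at the two ends of the path at B3LYP-D3(BJ)/def2-SVP in the gas phase.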